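I start with what is drawn. Partner A is `CC(C)[O-:1]`, which bears O1, and partner B is `Fc1ccc([CH2:7][Br:6])cc1`, which bears Br6 and C7. O1 carries the formal negative charge and sits on a carbon that bears two methyl groups. C7 is a methylene carbon. It has two hydrogens, the bromine Br6 and a benzene ring. That ring carries a fluorine at the position opposite C7.

Which bonds must change? O1-C7 forms. C7-Br6 breaks. Bromide goes off as an anion, and an ether is what remains. That is the whole bookkeeping.

Now the blind reasoning from the structures alone. The forecaster pictured O1 approaching C7 from the side opposite the bromine. The forecaster reasoned that the ring next to C7 should help the transition state and that bromide should leave easily. It reasoned that the fluorine would change this only slightly. The forecaster thought the medium would stabilise the compact alkoxide more than a transition state with its charge spread out. It reasoned that this, with the cost of bringing two molecules together, should leave a real barrier. The forecaster expected the oxygen-carbon distance to be still long at the transition state and the carbon-bromine bond to be clearly stretched. The forecaster judged that the breaking bond would be further along than the forming one.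

I go to the saddle point. How many stages does the path have? In the calculation, the path has a single stage. The optimised structure shows 2.52 Å for O1-C7 and 2.24 Å for C7-Br6 at the transition state. For reference, the path begins with C7-Br6 measuring 2.02 Å at the reactant end of the path and closes with O1-C7 measuring 1.42 Å at the product end of the path. On the forming bond: the blind forecast of 2.10 Å for O1-C7 at the transition state came out 0.42 Å too short. For the bond to bromine, the forecast of 2.40 Å for C7-Br6 came out 0.16 Å too long. The three reacting atoms make an angle O1-C7-Br6 of 163° at the transition state.

How far has each bond come? I need a definition: charges are IAO charges and bond orders are Wiberg bond orders in the IAO basis, at B3LYP-D3(BJ)/ma-def2-SVP (with p functions on hydrogen). By that count, O1-C7 stands at 15% of its change in bond order at the transition state, and C7-Br6 stands at 28% of its change in bond order. The blind forecast that C7-Br6 would be further along than O1-C7 at the transition state has the numbers leaning in its favour: they put C7-Br6 ahead, though not by enough on every measure for a firm call. Where between the two ends does this lie? The saddle point is early.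

Which partner gives electrons? At the saddle point partner A has given up 0.17 e of charge at the transition state.

Now the height. The convention comes once: what follows is free energy (harmonic, 1 M) at ωB97M-V/def2-TZVP on geometries from B3LYP-D3(BJ)/ma-def2-SVP (with p functions on hydrogen) in a conductor-like polarizable continuum model of acetonitrile wherever nothing else is named, with each barrier counted from the separated molecules; the geometries were optimised in that medium too. The computed result is a barrier in free energy (harmonic, 1 M) above the separated molecules at ωB97M-V/def2-TZVP//B3LYP-D3(BJ)/ma-def2-SVP (with p functions on hydrogen) in a conductor-like polarizable continuum model of acetonitrile that comes to 9.8 kcal/mol. As to that height, the blind forecast of 13.0 kcal/mol for the barrier in free energy (harmonic, 1 M) above the separated molecules at ωB97M-V/def2-TZVP//B3LYP-D3(BJ)/ma-def2-SVP (with p functions on hydrogen) in a conductor-like polarizable continuum model of acetonitrile came out 3.2 kcal/mol too high. Where does the step end? It ends with a reaction energy in free energy (harmonic, 1 M) between the separate, relaxed molecules of the two sides at ωB97M-V/def2-TZVP//B3LYP-D3(BJ)/ma-def2-SVP (with p functions on hydrogen) in a conductor-like polarizable continuum model of acetonitrile that comes to -47.7 kcal/mol.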